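Study note, groups on the ring as drawn in `C[C:9]1=[CH:5][C:3](=O)[C@@:2]1(C)F>>C/[C:9]([CH:5]=[C:3]=O)=[C:2](/C)F`: C2 carries a methyl group and a fluorine, C3 carries the carbonyl oxygen, C5 carries a hydrogen, and C9 carries a methyl group. As drawn, from left to right, this step is an electrocyclic ring opening of a cyclobutenone to a vinylketene. The reactant is a four-membered carbocycle holding one ketone and one carbon-carbon double bond. C2 is the one saturated ring carbon and a stereocentre, joined in the ring to C3 and to C9. The carbonyl carbon C3 has C2 on one side and C5 on the other, and the ring double bond is C5-C9, which puts C5 right next to the carbonyl.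

Four bonds change between the two drawings. C3-C2 breaks, and this opens the ring between the carbonyl carbon and the carbon bearing fluorine. C3-C5 rises to a double bond. C5-C9 drops to a single bond. C9-C2 rises to a double bond. No bond forms between atoms that were unbonded in the reactant: the other three changes all sit on ring bonds already there. The oxygen, the fluorine, the hydrogen and both methyl groups stay on their carbons.

The product `C/[C:2](F)=[C:9](/C)[CH:5]=[C:3]=O` is an open chain. New in it are the ketene unit, with C3 doubly bonded to both C5 and the oxygen, and the alkene C9-C2, drawn with the two methyl groups trans across it. C2 now bears methyl and fluorine on a double bond and is no longer a stereocentre.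

The geometries come from B3LYP-D3(BJ)/def2-SVP; the barriers, electronic energies in the gas phase, count from the reactant at its lowest located minimum. +0.9 kcal/mol: by so much this step's barrier moves from M06-2X/def2-TZVP, 28.7 kcal/mol, to ωB97M-V/def2-TZVP, 29.6 kcal/mol. Eight of ten of the 578 steps of its class computed alike show a move between +0.4 kcal/mol and +1.2 kcal/mol, with a median of +0.8 kcal/mol: this step lies inside that span. For a next step of this class computed alike: add the class's median to the barrier at M06-2X/def2-TZVP and allow for 0.4 kcal/mol: so near the sum came to the barrier at ωB97M-V/def2-TZVP in eight of ten or more of these steps. Held against this step: the sum, 29.5 kcal/mol, lies 0.1 kcal/mol from the barrier at ωB97M-V/def2-TZVP, 29.6 kcal/mol: inside the allowance.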